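`[N-:2]=[N+:8]=[O:1].C/[CH:4]=[CH:5]\[N+](=O)[O-]>>C[C@H:4]1[O:1][N:8]=[N:2][C@H:5]1[N+](=O)[O-]`

`[N-:2]=[N+:8]=[O:1].C/[CH:4]=[CH:5]\CC#N>>C[C@H:4]1[O:1][N:8]=[N:2][C@H:5]1CC#N`

One class holds both reactions shown: taken from left to right as drawn, either one is a 1,3-dipolar cycloaddition of nitrous oxide to an alkene.

The nitro member and the cyanomethyl member differ in one group, the one on C5: a nitro group in the nitro member, a cyanomethyl group in the cyanomethyl member. On the left-hand side of each reaction stand two separate molecules, nitrous oxide, with the atom chain N2, N8, O1, and an alkene with its double bond between C4 and C5. The right-hand side holds one molecule, a five-membered ring of O1, N8, N2, C5 and C4. Two bonds form in both members, O1-C4 and N2-C5. No bond breaks: C4-C5 drops to a single bond, and O1-N8 drops to a single bond. On both sides the changed group stands directly on C5, an atom whose bonds change. The nitro group is attached there through its nitrogen. The cyanomethyl group is attached there through its methylene carbon, which carries the cyano group.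

The four numbers rest on the structures optimised at B3LYP-D3(BJ)/def2-SVP; the reaction energies compared are electronic ones, for the gas phase; both reaction energies are defined alike: the difference between the separate, relaxed molecules of the two sides, with the left-hand side subtracted; lower means more negative or less positive, and a lower member is named only where the two differ by more than 1.0 kcal/mol. At B3LYP/def2-SVP the reaction energy of the nitro member is 0.9 kcal/mol and that of the cyanomethyl member -3.5 kcal/mol; the cyanomethyl member's reaction energy is the lower of the two, by 4.4 kcal/mol. Taken at B3LYP-D3(BJ)/def2-SVP, the reaction energy is -3.6 kcal/mol in the nitro member's case and -8.6 kcal/mol in the cyanomethyl member's; the two differ by 5.0 kcal/mol, with the cyanomethyl member the lower. Subtracting the nitro member's reaction energy from the cyanomethyl member's gives the energy of a formal exchange: the cyanomethyl member's reaction forwards, the nitro member's backwards. The shifts from B3LYP/def2-SVP to B3LYP-D3(BJ)/def2-SVP are -4.5 kcal/mol (the nitro member) and -5.1 kcal/mol (the cyanomethyl member); the difference was -4.4 kcal/mol and becomes -5.0 kcal/mol: a change of 0.6 kcal/mol. The count for this class covers 245 pairs built from 216 reactions: this change of level shifts a reaction energy by 4.9 kcal/mol and the difference within a pair by 0.5 kcal/mol, median sizes; in eight pairs out of ten the difference changes by at most 0.9 kcal/mol; a lower member can be named at B3LYP/def2-SVP in 181 pairs: at B3LYP-D3(BJ)/def2-SVP the same member is lower in 165, the other in none, and the call is too close in 16; this pair is one of the pairs counted for the class. For a pair of the class that was not counted, take the difference at B3LYP-D3(BJ)/def2-SVP to be its value at B3LYP/def2-SVP: within 0.9 kcal/mol of that value eight times out of ten; the ranking is kept in 165 of 181 ranked pairs; single reaction energies are shifted at least twice as much, 4.9 kcal/mol against 0.5 kcal/mol in the median; what is measured is the change of level, not the error of either level. In this pair the difference changes by 0.6 kcal/mol, within the rule's 0.9 kcal/mol; at B3LYP/def2-SVP as at B3LYP-D3(BJ)/def2-SVP, the lower reaction energy belongs to the cyanomethyl member.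

How often such an estimate holds was counted on some computed cases of the class; for further cases it may hold less often.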